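When `Brc1ccoc1` meets `C=C(C)S(C)(=O)=O`, which of the four ways of closing the new ring has the smallest barrier?

Start with the structures. `Br[c:4]1[cH:1][cH:6]o[cH:2]1` is a furan with bromine on C4. C4 is bonded to C1 and C2, C1 to C6, and the ring oxygen links C6 and C2. `CS(=O)(=O)[C:9](C)=[CH2:5]` is an alkene: C9 carries a methyl group and the methylsulfonyl group, and C5 is a plain methylene end. At every transition state the reacting atoms form a ring of six atoms: C6, C1, C4 and C2 of the furan, plus C9 and C5 of the alkene. In all four products the oxygen bridges C2 and C6, and the bromine stays on C4. C1-C4 rises to a double bond, C6-C1 and C4-C2 drop to single bonds, and C5-C9 drops to a single bond.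

The fork lies in the pairing. On the two meta paths, C2-C9 and C6-C5 form, as in `Br[c:4]1[cH:1][cH:6]o[cH:2]1.CS(=O)(=O)[C:9](C)=[CH2:5]>>CS(=O)(=O)[C@:9]1(C)[C@H:2]2O[C@H:6]([CH:1]=[C:4]2Br)[CH2:5]1`. On the two para paths, C6-C9 and C2-C5 form, as in `Br[c:4]1[cH:1][cH:6]o[cH:2]1.CS(=O)(=O)[C:9](C)=[CH2:5]>>CS(=O)(=O)[C@@:9]1(C)[C@H:6]2O[C@H:2]([C:4](Br)=[CH:1]2)[CH2:5]1`. Within a pairing the bonds are the same, and the paths go by the names endo and exo. Endo meta closes to `C[C@]1(S(C)(=O)=O)C[C@H]2C=C(Br)[C@@H]1O2`, exo para to `C[C@@]1(S(C)(=O)=O)C[C@@H]2O[C@H]1C=C2Br`, exo meta to `C[C@]1(S(C)(=O)=O)C[C@@H]2C=C(Br)[C@H]1O2` and endo para to `C[C@@]1(S(C)(=O)=O)C[C@H]2O[C@@H]1C=C2Br`.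

A note to self for what comes: the bond orders are of Wiberg's kind, in the IAO basis and the charges are IAO charges, at B3LYP-D3(BJ)/def2-SVP.

Two questions stay open. Which pairing, and which of endo or exo, goes with which barrier? How far has each new bond come at its transition state?

Now the four saddle points. Endo meta has lengths of 2.05 Å for C6-C5 and 2.22 Å for C2-C9 at the transition state of the endo meta path. The optimised structure on the next path shows lengths of 2.35 Å for C6-C9 and 1.96 Å for C2-C5 at the transition state of the exo para path. Exo meta has lengths of 2.00 Å for C6-C5 and 2.29 Å for C2-C9 at the transition state of the exo meta path. Endo para comes to lengths of 2.25 Å for C6-C9 and 2.02 Å for C2-C5 at the transition state of the endo para path.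

Now the energies. Energies are given in electronic energy at ωB97M-V/def2-TZVP//B3LYP-D3(BJ)/def2-SVP in the gas phase, unless something else is named, and a barrier is counted from the separated molecules. Laid out for all four paths, in rising order of the barrier in electronic energy above the separated molecules at ωB97M-V/def2-TZVP//B3LYP-D3(BJ)/def2-SVP in the gas phase: the endo para path, 15.4 kcal/mol; the exo para path, 17.2 kcal/mol; the endo meta path, 18.4 kcal/mol, and the exo meta path, 18.4 kcal/mol, about the same. Within the para pair, which forms one and the same set of bonds, the barrier in electronic energy above the separated molecules at ωB97M-V/def2-TZVP//B3LYP-D3(BJ)/def2-SVP in the gas phase of the endo para path lies 1.8 kcal/mol below that of the exo para path. In the calculation, the endo para path is favoured over the exo para path, of the paths computed.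

Now the product sides. Endo meta has a reaction energy of -16.2 kcal/mol in electronic energy between the separate, relaxed molecules of the two sides at ωB97M-V/def2-TZVP//B3LYP-D3(BJ)/def2-SVP in the gas phase on the endo meta path. Exo para has a reaction energy of -18.8 kcal/mol in electronic energy between the separate, relaxed molecules of the two sides at ωB97M-V/def2-TZVP//B3LYP-D3(BJ)/def2-SVP in the gas phase on the exo para path. Exo meta has a reaction energy of -18.4 kcal/mol in electronic energy between the separate, relaxed molecules of the two sides at ωB97M-V/def2-TZVP//B3LYP-D3(BJ)/def2-SVP in the gas phase on the exo meta path. Endo para has a reaction energy of -17.4 kcal/mol in electronic energy between the separate, relaxed molecules of the two sides at ωB97M-V/def2-TZVP//B3LYP-D3(BJ)/def2-SVP in the gas phase on the endo para path.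

Does the reaction energy go along with the barrier here?

Among the four paths, in two of the three pairs that differ in both, the lower barrier in electronic energy above the separated molecules at ωB97M-V/def2-TZVP//B3LYP-D3(BJ)/def2-SVP in the gas phase goes with the lower reaction energy between the separate, relaxed molecules of the two sides, in the other one with the higher: the two do not go one way together; in two further pairs the barrier differs though the reaction energy does not.

Back to the transition states. On exo para, which of the two new bonds has come further? Here at the transition state of the exo para path, C2-C5 is further along than C6-C9.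

What charges do the two alkene carbons carry? Endo meta carries a charge of -0.29 e on C5 at the transition state of the endo meta path and a charge of -0.25 e on C9. Exo para carries a charge of -0.26 e on C9 at the transition state of the exo para path and a charge of -0.28 e on C5. Exo meta carries a charge of -0.29 e on C5 at the transition state of the exo meta path and a charge of -0.25 e on C9. Endo para carries a charge of -0.26 e on C9 at the transition state of the endo para path and a charge of -0.29 e on C5.

And where does each saddle point stand along its path? In the calculation, the transition state is central in all four paths.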